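`[CH2:4]=[S+:2][O-:5].C[C:9](C)=[CH:3]c1ncco1>>C[C:9]1(C)[O:5][S:2][CH2:4][C@@H:3]1c1ncco1`

`[CH2:4]=[S+:2][O-:5].C[C:9](C)=[CH:3]C(F)(F)F>>C[C:9]1(C)[O:5][S:2][CH2:4][C@@H:3]1C(F)(F)F`

The pair shown is made of two reactions of a single class: from left to right as drawn, a 1,3-dipolar cycloaddition of a sulfine (a thiocarbonyl oxide) to an alkene each time.

One group separates the two reactions: C3 of the alkene bears an oxazol-2-yl ring in the oxazol-2-yl member and a trifluoromethyl group in the trifluoromethyl member. On the left-hand side of each stand two separate molecules. One is the sulfine, with the methylene carbon C4 doubly bonded to S2, and S2 bonded to O5; S2 carries a positive formal charge and O5 a negative one. The other is the alkene, with C3 doubly bonded to C9, and C9 bearing two methyl groups. On the right-hand side of each stands one molecule with a ring of five atoms, running C3, C4, S2, O5, C9 and back to C3. Two new bonds close that ring, C4-C3 and O5-C9, and neither exists on the left. C4-S2 drops to a single bond, C3-C9 drops to a single bond, and the formal charges on S2 and O5 are gone. The changed group sits directly on C3, an atom whose bonds change: on the left on a carbon of the alkene double bond, on the right on the ring carbon that holds the new bond to C4.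

One definition serves both members: right-hand side less left-hand side, taken between the separate, relaxed molecules of the two sides; reactants and products keep their gas-phase structures, and the solvent model is applied to these in a single-point calculation; what is compared throughout is the electronic reaction energy at B3LYP-D3(BJ)/def2-SVP; lower means more negative or less positive, and a lower member is named only where the two differ by more than 1.0 kcal/mol.

The oxazol-2-yl member's reaction energy in the gas phase amounts to -42.8 kcal/mol, the trifluoromethyl member's to -48.2 kcal/mol: a difference of 5.4 kcal/mol, and the trifluoromethyl member lies lower.

In a conductor-like polarizable continuum model of toluene the oxazol-2-yl member shows a reaction energy of -41.4 kcal/mol, the trifluoromethyl member one of -46.4 kcal/mol; the two differ by 5.0 kcal/mol, with the trifluoromethyl member the lower.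

Run the trifluoromethyl member's reaction forwards and the oxazol-2-yl member's backwards, on paper: the energy of that exchange is the trifluoromethyl member's reaction energy less the oxazol-2-yl member's.

The step from the gas phase to the conductor-like model of toluene changes the reaction energy of the oxazol-2-yl member by +1.4 kcal/mol and that of the trifluoromethyl member by +1.8 kcal/mol; with its sign, the difference is -5.4 kcal/mol before and -5.0 kcal/mol after the change, 0.4 kcal/mol apart.

In this class, where 480 pairs of 376 reactions are counted, the median sizes are 1.8 kcal/mol for the shift of a reaction energy and 0.3 kcal/mol for the change of a difference; in eight pairs out of ten the change stays at 0.5 kcal/mol or less; for the 374 pairs that can be ranked in the gas phase, the ranking in the conductor-like model of toluene is the same in 364, reversed in none and too close to call in 10; this pair is part of that count.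

Looking ahead to the next pair of this class, the difference in the gas phase is kept as the estimate in the conductor-like model of toluene, with 0.5 kcal/mol either way covering eight cases out of ten; the lower member stays the lower in 364 of 374 pairs that can be ranked; one reaction energy alone shifts by 1.8 kcal/mol in the median, at least double the 0.3 kcal/mol of a difference; the counts compare one setting with the other and give no verdict on the continuum model.

This pair: a change of 0.4 kcal/mol in the difference, within the 0.5 kcal/mol that covers eight pairs in ten; and the trifluoromethyl member keeps the lower reaction energy from the gas phase to the conductor-like model of toluene.

How often such an estimate holds was counted on some computed cases of the class; for further cases it may hold less often.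

Oxidised sulfur needs a larger basis than def2-SVP. With the geometries unchanged, a better level, ωB97M-V/def2-TZVP, gives gas-phase reaction energies of -36.3 kcal/mol for the oxazol-2-yl member and -38.6 kcal/mol for the trifluoromethyl member.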